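`CC(C)(C)[C@:5]1(C)[CH:4]=[CH:7][O:6]1>>CC(C)(C)/[C:5](C)=[CH:4]/[CH:7]=[O:6]`

`CC(C)O[C@:5]1(C)[CH:4]=[CH:7][O:6]1>>CC(C)O/[C:5](C)=[CH:4]/[CH:7]=[O:6]`

Taken from left to right as drawn, the one reaction is a four-electron ring opening of a 2H-oxete and so is the other.

The tert-butyl member and the isopropoxy member differ in one group: where the tert-butyl member carries a tert-butyl group, the isopropoxy member carries an isopropoxy group. On the left-hand side of each reaction stands a four-membered ring that holds one oxygen atom and one carbon-carbon double bond. The ring runs through O6, C5, C4 and C7, with the double bond between C4 and C7, and C5 also bears a methyl group. On the right-hand side stands an open chain that ends in an aldehyde at C7. The O6-C5 bond breaks, and the ring is gone. C7-C4 drops to a single bond. O6-C7 rises to a double bond, and C4-C5 rises to a double bond. The changed group sits directly on C5, an atom whose bonds change, on both sides of each reaction. The tert-butyl group is attached there through its central carbon, the isopropoxy group through its own oxygen atom, which is distinct from O6.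

Two reaction energies within 1.0 kcal/mol of each other are too close to call; otherwise the more negative one is named as the lower; neither kind of energy has structures of its own: structures and harmonic frequencies are those of B3LYP-D3(BJ)/def2-SVP; a reaction energy is, for both members, the difference between the reactant and the product, each at its lowest located minimum, left-hand side subtracted from right-hand side; neither the level nor the medium changes: each number is a reaction energy at B3LYP-D3(BJ)/def2-SVP in the gas phase; zero-point correction means adding, for each molecule, the energy that its harmonic vibrations keep at absolute zero. In electronic energy the reaction energy of the tert-butyl member is -25.8 kcal/mol and that of the isopropoxy member -30.5 kcal/mol; the isopropoxy member's reaction energy is the lower of the two, by 4.7 kcal/mol. The reaction energies in the zero-point-corrected energy are -26.2 kcal/mol (the tert-butyl member) and -30.4 kcal/mol (the isopropoxy member), so that the isopropoxy member lies 4.2 kcal/mol lower. Run the isopropoxy member's reaction forwards and the tert-butyl member's backwards, on paper: the energy of that exchange is the isopropoxy member's reaction energy less the tert-butyl member's. The tert-butyl member's reaction energy shifts by -0.4 kcal/mol between electronic energy and the zero-point-corrected energy; the isopropoxy member's shifts by +0.1 kcal/mol; with its sign, the difference is -4.7 kcal/mol before and -4.2 kcal/mol after the change, 0.5 kcal/mol apart. For this class the count runs over 368 pairs, which draw on 264 reactions: a reaction energy shifts by 0.5 kcal/mol in the median, a difference by 0.1 kcal/mol (sizes only); eight in ten differences change by 0.3 kcal/mol at most; of 303 pairs with a lower member in electronic energy, that member is still the lower in the zero-point-corrected energy in 298, the other one in none, and the call is too close in 5; that count includes this pair. On a further pair from this class, no correction is applied: the difference in electronic energy is taken over in the zero-point-corrected energy, and eight times out of ten that misses by 0.3 kcal/mol or less; the lower member stays the lower in 298 of 303 pairs that can be ranked; single reaction energies are shifted at least twice as much, 0.5 kcal/mol against 0.1 kcal/mol in the median; the 0.3 kcal/mol reflects how the differences scatter, not how accurate the harmonic treatment is. Carried over unchanged, this pair's difference would be off by 0.5 kcal/mol, outside the 0.3 kcal/mol allowed; and the isopropoxy member keeps the lower reaction energy from electronic energy to the zero-point-corrected energy.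

How often such an estimate holds was counted on some computed cases of the class; for further cases it may hold less often.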